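What could the forecaster see? The structures, the bonds that change, the level and the medium. What could it not see? Any number of the calculation. I start from the same place and take one thing at a time.

Here is the reaction as drawn: `C1CC1[C:1]#[N+:3][O-:7].Cl[CH:6]=[CH2:8]>>Cl[C@@H:6]1[C:1](C2CC2)=[N:3][O:7][CH2:8]1`. As drawn, from left to right, this step is a 1,3-dipolar cycloaddition of a nitrile oxide to an alkene. Partner A is `[O-:7][N+:3]#[C:1]C1CC1`, which bears C1, N3 and O7, and partner B is `[CH2:8]=[CH:6]Cl`, which bears C6 and C8.

I read the drawing. C1 carries the cyclopropyl group. N3 stands between C1 and O7. C6 carries the chlorine, and C8 is the methylene end. Two bonds must form: C1-C6 and O7-C8. C6-C8 drops to a single bond. C1-N3 is drawn triple on the left and double on the right. In the product, C1, N3, O7, C8 and C6 stand in a ring of five atoms. That much is certain from the structures alone.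

Now I follow the forecaster. It judged the cyclopropyl group on C1 to be a weak donor. It thought the chlorine on C6 a mild acceptor and no strong activator. Counting free energy from the complex should add an entropic cost. From these thoughts the forecaster concluded with one figure for the barrier.

Next, the lengths. The forecaster mistook C1 for the more nucleophilic terminus, which in a nitrile oxide is the oxygen. It thought the chlorine would make C6 somewhat more electrophilic. C1-C6 should therefore be the shorter of the two forming distances at the saddle point, and O7-C8 should be the longer. Both distances should stay far from their final values. The alkene should stay only slightly pyramidalized. A strongly exergonic ring closure should go with that picture. The forecaster concluded that the transition state would be early.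

I turn to the calculation and begin with the saddle point itself. Is it a real one? The optimised structure has a single imaginary frequency of 450i cm-1. Along the path the bonds change in one stage.

I take the new carbon-carbon contact. The saddle point has a C1-C6 distance of 2.17 Å at the transition state. The forecast of 2.20 Å for C1-C6 proved 0.03 Å too long, which counts as a hit.

Now the contact at the oxygen end. Here the geometry shows an O7-C8 distance of 2.27 Å. The forecast of 2.35 Å for O7-C8 proved 0.08 Å too long, which counts as a hit.

I want the finished ring beside those two values. It has a C1-C6 distance of 1.51 Å at the product end of the path and an O7-C8 distance of 1.44 Å.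

Geometry is settled, so I move to energy. What follows is free energy (harmonic, 1 atm) at ωB97M-V/def2-TZVP on geometries from B3LYP-D3(BJ)/def2-SVP in the gas phase, with each barrier counted from the complex of the two partners, wherever nothing else is named. The step as a whole comes out at a -35.9 kcal/mol reaction energy in free energy (harmonic, 1 atm) between the minima at the two ends of the path at ωB97M-V/def2-TZVP//B3LYP-D3(BJ)/def2-SVP in the gas phase.

How high is the climb? On the geometries optimised at B3LYP-D3(BJ)/def2-SVP, the saddle point's and those of the minima on both sides, the barrier in free energy (harmonic, 1 atm) above the complex of the two partners in the gas phase comes to 20.1 kcal/mol at B3LYP-D3(BJ)/def2-SVP, 20.7 kcal/mol at B3LYP/6-31G(d), 23.7 kcal/mol at M06-2X/6-311+G(d,p), 20.1 kcal/mol at PBE0-D3(BJ)/def2-TZVP and 22.5 kcal/mol at ωB97M-V/def2-TZVP. The blind forecast of 17.0 kcal/mol for the barrier in free energy (harmonic, 1 atm) above the complex of the two partners at ωB97M-V/def2-TZVP//B3LYP-D3(BJ)/def2-SVP in the gas phase proved 5.5 kcal/mol too low.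

Where does the cost of the climb sit? The electronic distortion energy of partner B at B3LYP-D3(BJ)/def2-SVP in the gas phase, 5.4 kcal/mol, is smaller than that of partner A, 19.3 kcal/mol. Against that stands an electronic interaction energy of -14.7 kcal/mol between the two distorted partners at the transition state at B3LYP-D3(BJ)/def2-SVP in the gas phase.

Then the frontier orbitals. The gap from the HOMO of partner B to the LUMO of partner A at B3LYP-D3(BJ)/def2-SVP, 7.6 eV, is larger than the gap from the HOMO of partner A to the LUMO of partner B at B3LYP-D3(BJ)/def2-SVP, 6.3 eV.

One question remains: how far have the bonds come at the saddle point? By bond order is meant the Wiberg bond order in the IAO basis, by charge the IAO charge, at B3LYP-D3(BJ)/def2-SVP. The two new bonds show a bond order of 0.31 for C1-C6 at the transition state and a bond order of 0.26 for O7-C8. The bonds already present in the partners carry a bond order of 2.09 for C1-N3, a bond order of 1.63 for C6-C8 and a bond order of 1.39 for O7-N3.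

I put those values on a common scale. C1-C6 stands at 31% of its change in bond order. O7-C8 stands at 27% of its change in bond order. The two forming bonds have made 29% of their change in bond order on average. I also note a synchronicity of 0.93 at the transition state. The blind forecast that the transition state would be early holds: the saddle point is early.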